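`C/[CH:3]=[S+:9]/[O-:6].C[C:8]#[C:2]C`

What can be read off the drawn structures before any calculation? A methyl group and one hydrogen sit on C3, and C2 and C8 each carry a methyl group. Partner A is `C/[CH:3]=[S+:9]/[O-:6]`, which bears C3, O6 and S9, and partner B is `C[C:8]#[C:2]C`, which bears C2 and C8. Two bonds have to form, C3-C8 and O6-C2. C3-S9 drops to a single bond, and C8-C2 goes from triple to double as drawn. C3, S9, O6, C2 and C8 make up a five-membered ring in the product.

Before any bond is judged, the yardsticks need naming: charges are IAO charges and bond orders are Wiberg bond orders in the IAO basis, at B3LYP-D3(BJ)/def2-SVP.

What should one look for at the saddle point? The forecaster reasoned that a triple bond would have to bend toward the ring, and that this bending should raise the barrier. The forecaster reasoned that carbon-carbon bond formation would lead and that the oxygen end would form its bond later. The forecaster expected C3-C8 to be further along than O6-C2 at the transition state. It reasoned that a carbon-oxygen bond would be intrinsically shorter than a carbon-carbon bond, so the two distances should come out alike. O6-C2 should be slightly shorter in absolute terms.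

How long are the two forming bonds at the saddle point? The optimised structure has C3-C8 at 2.22 Å and O6-C2 at 2.19 Å at the transition state. The forecast of 2.22 Å for C3-C8 is exactly the calculated value and counts as a hit. As for the oxygen end, the forecast of 2.15 Å for O6-C2 is 0.04 Å shorter than the calculated value and counts as a hit. The finished ring has C3-C8 at 1.52 Å at the product end of the path and O6-C2 at 1.37 Å.

How far has each new bond come in bond order? C3-C8 has made 35% of its change in bond order at the transition state, and O6-C2 has made 26% of its change in bond order. Concerning these two bonds, the blind forecast that C3-C8 would be further along than O6-C2 at the transition state has the numbers leaning in its favour: they put C3-C8 ahead, though not by enough on every measure for a firm call. And the three bonds whose computed order has to go down, including S9-O6, though it stays a single bond as drawn? The saddle point has a C3-S9 bond order of 1.33 at the transition state, a C8-C2 bond order of 2.41 and an S9-O6 bond order of 1.15. Where does the saddle point lie between the two ends? The transition state is early, and the path runs in one stage.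

Which partner gives electrons? Partner B has given up 0.07 e of charge at the transition state, and partner A has taken up 0.07 e of charge at the transition state.

No height means anything until its terms are fixed: unless something else is named, an energy here is an enthalpy at M06-2X/def2-TZVP on geometries from B3LYP-D3(BJ)/def2-SVP in the gas phase, and a barrier is counted from the separated molecules. How high is the barrier, and how much does the answer rest on the method? Keeping the structures of the saddle point and of the minima on both sides as B3LYP-D3(BJ)/def2-SVP gave them, the barrier in enthalpy above the separated molecules in the gas phase is 13.8 kcal/mol at B3LYP-D3(BJ)/def2-SVP, 21.2 kcal/mol at B3LYP/6-31G(d), 20.3 kcal/mol at PBE0-D3(BJ)/def2-TZVP, 23.7 kcal/mol at ωB97M-V/def2-TZVP and 24.1 kcal/mol at M06-2X/def2-TZVP. The blind forecast of 24.0 kcal/mol for the barrier in enthalpy above the separated molecules at M06-2X/def2-TZVP//B3LYP-D3(BJ)/def2-SVP in the gas phase lies 0.1 kcal/mol under the calculated value and counts as a hit.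

What does it cost to bend each partner into shape? The electronic distortion energy of partner A at B3LYP-D3(BJ)/def2-SVP in the gas phase, 12.1 kcal/mol, and that of partner B, 12.9 kcal/mol, are about the same. Against that cost stands an electronic interaction energy of -11.7 kcal/mol between the two distorted partners at the transition state at B3LYP-D3(BJ)/def2-SVP in the gas phase.

Where does the step end? The ring closes with a reaction energy of -46.4 kcal/mol in enthalpy between the separate, relaxed molecules of the two sides at M06-2X/def2-TZVP//B3LYP-D3(BJ)/def2-SVP in the gas phase.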